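`C[Si](C)(C)[N:9]=[N+:1]=[N-:8].CC(=O)[C:4]#[CH:3]`

The ring of atoms in which the bonds change holds five atoms at the saddle point, N9, N1, N8, C4 and C3, and they come from the two molecules of this reaction: `C[Si](C)(C)[N:9]=[N+:1]=[N-:8].CC(=O)[C:4]#[CH:3]>>CC(=O)[c:4]1[n:8][n:1][n:9]([Si](C)(C)C)[cH:3]1`. The step drawn here, read from left to right, is a 1,3-dipolar cycloaddition of an azide to an alkyne.

Three of those atoms are the nitrogen chain of the azide, `C[Si](C)(C)[N:9]=[N+:1]=[N-:8]`. It is drawn as N9, N1 and N8 in a row, joined by two double bonds, N9-N1 and N1-N8. The middle atom, N1, carries the formal positive charge and the end atom, N8, the formal negative charge. The other end atom, N9, carries a trimethylsilyl group: a silicon with three methyl groups on it sits directly on that nitrogen. N1 and N8 carry no group at all.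

The remaining two atoms are the carbons of the triple bond in the alkyne, `CC(=O)[C:4]#[CH:3]`. C3 is the end of the alkyne and bears one hydrogen. C4 bears an acetyl group, so the carbonyl carbon is bonded directly to C4, with its oxygen and its methyl group one atom out from there.

Now the changes, read off the drawings. Two bonds form. N9-C3 is a new bond, and it joins the nitrogen that bears silicon to the carbon that bears hydrogen. N8-C4 is a new bond, and it joins the charged end nitrogen to the carbon that bears the acetyl group. No bond is drawn as breaking: N9 stays joined to N1, N1 stays joined to N8, and C3 stays joined to C4. N9-N1, N1-N8 and C3-C4 all become bonds of the new ring in the product, `CC(=O)[c:4]1[n:8][n:1][n:9]([Si](C)(C)C)[cH:3]1`. Read round that ring, the atoms run N9, N1, N8, C4, C3 and back to N9. The trimethylsilyl group stays on N9, the acetyl group stays on C4, and the hydrogen stays on C3, which now stands between N9 and C4. The product as drawn carries no formal charges.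

How far have N9-C3 and N8-C4 come at the saddle point, and where does this step stand among its like?

Counted from the complex of the two partners, the energies are electronic, at B3LYP-D3(BJ)/def2-SVP in the gas phase; how far a bond has come is measured by the share made of its change in Wiberg bond order from end to end of the path. The step has a barrier of 22.2 kcal/mol and a reaction energy of -64.9 kcal/mol. The saddle point has N9-C3 at 2.03 Å (bond order 0.37) and N8-C4 at 2.28 Å (bond order 0.26). There the two forming bonds have come 24% of their way on the mean; in its class, 145 steps computed alike, the median is 22% and eight of ten lie between 21% and 24%: this step lies at the upper edge of that span, within a point of its end. Cut in two at their median reaction energy, -66.6 kcal/mol, these steps stand so: the more downhill half has its saddle points at a median of 21%, the other half at 22%: within a point of each other: in this class the two halves do not part; this step is of the less downhill half. Beside two other classes computed alike, from the most downhill on, each with its median reaction energy and the median of how far the bonds have come at its saddle points: this step's own class, 145 steps: -66.6 kcal/mol, 22%; 251 steps of the kind a [2+2] cycloaddition of two ketenes to a 4-alkylidene beta-lactone (the diketene type): -30.8 kcal/mol, 33%; 54 steps of the kind an ester pyrolysis (syn elimination of an acid from a carboxylic or carbonic ester): +9.6 kcal/mol, 53%. Within 2 points of the median of this step's class: there lie eight of ten or more of its steps, and so much a next step of the class has to allow for.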